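`CCC(=O)[C:1]1=[C:2](C)[CH2:3][S:8](=O)(=O)[CH2:6]1>>CCC(=O)[C:1]([C:2](C)=[CH2:3])=[CH2:6].O=[S:8]=O`

`COC(=O)[C:1]1=[C:2](C)[CH2:3][S:8](=O)(=O)[CH2:6]1>>COC(=O)[C:1]([C:2](C)=[CH2:3])=[CH2:6].O=[S:8]=O`

Read from left to right, both reactions drawn here are of one class: each is a cheletropic loss of sulfur dioxide from a 3-sulfolene to a diene.

One group separates the two structures: the propanoyl member carries a propanoyl group on C1, and the methoxycarbonyl member carries a methoxycarbonyl group on that atom. The carbonyl carbon of this group is attached to C1 in both members; beyond it lies an ethyl group in the propanoyl member and a methoxy group in the methoxycarbonyl member. Each reactant is a five-membered ring of four carbons and one sulfur, running C1, C2, C3, S8, C6 and back to C1. The ring's carbon-carbon double bond joins C1 and C2. C2 bears a methyl group, C3 and C6 are methylene carbons, and S8 carries two doubly bonded oxygens. In both members two bonds break, C3-S8 and C6-S8, and no bond forms between atoms that were unbonded. As drawn, C3-C2 rises to a double bond, C1-C6 rises to a double bond and C2-C1 drops to a single bond. C1 breaks no bond of its own and is directly bonded to C6, one of the two carbons that lose their bond to S8. The products are sulfur dioxide, holding S8 and its two oxygens, and an open-chain diene with the carbon chain C6, C1, C2, C3.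

No lower barrier is named where the two lie within 1.0 kcal/mol; each structure is optimised at B3LYP-D3(BJ)/def2-SVP, and the harmonic frequencies are computed on it at the same level; the zero of both barriers is the reactant at its lowest located minimum; all barriers here come from one level, B3LYP-D3(BJ)/def2-SVP, in the gas phase; a free energy here means 298.15 K and an ideal gas at 1 atm for every molecule.

The propanoyl member comes to a barrier of 21.1 kcal/mol in electronic energy, the methoxycarbonyl member to one of 22.4 kcal/mol; the propanoyl member's is the lower by 1.3 kcal/mol.

In free energy the barrier is 19.0 kcal/mol for the propanoyl member and 19.6 kcal/mol for the methoxycarbonyl member; with 0.6 kcal/mol between the two, the barriers are too close to call.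

Going from electronic energy to free energy, the barrier of the propanoyl member moves by -2.1 kcal/mol, that of the methoxycarbonyl member by -2.8 kcal/mol; with its sign, as the methoxycarbonyl member's barrier less the propanoyl member's, the gap reads +1.3 kcal/mol and then +0.6 kcal/mol: a move of 0.7 kcal/mol.

Over 397 counted pairs, made of 293 reactions of this class, a gap moves by 0.4 kcal/mol in the median where a barrier moves by 2.5 kcal/mol (sizes alone), and by 1.2 kcal/mol or less in eight pairs of ten; the order that is called in electronic energy, in 225 pairs, stands in free energy in 179, is turned round in none and is too close to call in 46; this pair is among those counted.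

As for a further pair of this class, what the gap is in electronic energy serves as the estimate in free energy, and eight of ten stay within 1.2 kcal/mol of that; a barrier by itself moves by 2.5 kcal/mol in the median, at least twice as far as a gap (0.4 kcal/mol); these numbers are on the change of the kind of energy alone, not on how true the harmonic treatment is.

Here the gap moves by 0.7 kcal/mol, which is within the allowance of 1.2 kcal/mol; the order of the two is called in electronic energy and too close to call in free energy.

How often such an estimate holds was counted on some computed cases of the class; for further cases it may hold less often.

Outside that comparison, on the same geometries, the more reliable ωB97M-V/def2-TZVP gives electronic barriers of 35.0 kcal/mol for the propanoyl member and 36.1 kcal/mol for the methoxycarbonyl member.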